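On seeing `CC(=O)[N-:9]/[N+:4](C)=[N:8]/C.C[C:5]#[C:6]c1ncco1>>CC(=O)[N:9]1[N:4](C)[N:8](C)[C:5](C)=[C:6]1c1ncco1`, the forecaster reasoned that the two nitrogen ends of the chain were unequal. As drawn, from left to right, this step is a 1,3-dipolar cycloaddition of an azimine to an alkyne. Partner A is `C/[N:8]=[N+:4](\C)[N-:9]C(C)=O`, which bears N4, N8 and N9, and partner B is `C[C:5]#[C:6]c1ncco1`, which bears C5 and C6. N9 carries the acetyl group and N8 carries a methyl group. On the alkyne, C6 bears the oxazole ring and C5 bears a methyl group. Two new bonds must form, N8-C5 and N9-C6, and they close a ring of five atoms.

What would the acetyl group do to N9? The forecaster reasoned that it would draw the lone pair and negative charge of N9 into the carbonyl. The forecaster concluded that N8 would be the more nucleophilic and more available end. What could the alkyne offer in reply? The oxazole ring on C6 was thought to accept negative charge by conjugation, and the methyl group on C5 was thought to give no such help. Attack by N8 should therefore fall on C5, since C6 could absorb the resulting charge into the ring. The forecaster expected a shorter distance at N8-C5 than at N9-C6 in the transition state, with N8-C5 the more advanced bond.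

How high should the barrier be? The forecaster judged that a dipole stabilized by its acetyl group and an alkyne of mild activation would give a barrier above that of a bare azimine with a strongly activated alkyne. And what should the transition state look like? The forecaster reasoned that a strongly exothermic closure building a strong double bond should place it early, with both forming bonds still long.

Before any energy can be weighed, its terms have to be named: the level is ωB97M-V/def2-TZVP//B3LYP-D3(BJ)/def2-SVP in the gas phase and the energies are given in electronic energy, unless something else is named; a barrier is counted from the complex of the two partners. How high is the climb to the transition state? The computed path gives a 22.5 kcal/mol barrier in electronic energy above the complex of the two partners at ωB97M-V/def2-TZVP//B3LYP-D3(BJ)/def2-SVP in the gas phase. The blind forecast of 19.0 kcal/mol for the barrier in electronic energy above the complex of the two partners at ωB97M-V/def2-TZVP//B3LYP-D3(BJ)/def2-SVP in the gas phase came out 3.5 kcal/mol too low. What has to be known next is the energy of the whole step. The calculation sets it at a -53.7 kcal/mol reaction energy in electronic energy between the minima at the two ends of the path at ωB97M-V/def2-TZVP//B3LYP-D3(BJ)/def2-SVP in the gas phase. Is there any stop along the way? The path runs in one stage.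

Where do the new bonds stand at the saddle point? For the bond from N8, the optimised structure has an N8-C5 distance of 2.06 Å at the transition state. The forecast of 2.15 Å for N8-C5 came out 0.09 Å too long, which counts as a hit. The other new bond shows an N9-C6 distance of 2.27 Å. The forecast of 2.40 Å for N9-C6 came out 0.13 Å too long, which counts as a hit. What are those distances to be measured against? The finished ring shows an N8-C5 distance of 1.40 Å at the product end of the path and an N9-C6 distance of 1.44 Å.

Lengths leave one question open: how far has each new bond come? That asks for a measure, and here by bond order is meant the Wiberg bond order in the IAO basis, by charge the IAO charge, at B3LYP-D3(BJ)/def2-SVP. The two new bonds carry an N8-C5 bond order of 0.38 at the transition state and an N9-C6 bond order of 0.24. In the alkyne stands a C5-C6 bond order of 2.33, and in the nitrogen chain stand an N8-N4 bond order of 1.33 and an N4-N9 bond order of 1.27. N8-C5 has made 34% of its change in bond order, and N9-C6 has made 24% of its change in bond order. On average the two forming bonds stand at 29% of their change in bond order. Where does that leave the transition state on the path? The blind forecast that the transition state would be early holds: the transition state is early.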